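Start from the drawing: `Cc1ccc([C:6]([CH2:1][CH2:8][CH:5]=[CH2:9])=[CH2:4])cc1>>Cc1ccc([C:6](=[CH2:1])[CH2:4][CH2:9][CH:5]=[CH2:8])cc1`. Apart from hydrogens and the chain itself, the only group on the reacting carbons is the para-tolyl ring, and it sits on C6. Its methyl group stands para to that attachment and touches none of the reacting atoms. C6 carries the terminal methylene C4 through a double bond and C1 through a single bond. C1 is a methylene joined to C8, another methylene, and C8 is joined to C5, whose double bond runs to the terminal methylene C9. Reading along the chain gives C4, C6, C1, C8, C5, C9: six carbons, a double bond at each end, and the C8-C1 single bond in the middle. On the product side C6 still holds the tolyl ring, now double-bonded to C1, and C4 is tied to C9.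

Comparing the two sides: C9-C4 forms and C8-C1 breaks. C5-C8 rises to a double bond, and so does C1-C6. C9-C5 drops to a single bond, and so does C6-C4. At the saddle point the reacting atoms form a ring of six atoms, in a boat shape.

As drawn, from left to right, this step is a Cope rearrangement. The molecules on the two sides of this step are the same, though atoms have changed places: the step is degenerate.

The saddle point and the minima on both sides were optimised at B3LYP-D3(BJ)/def2-SVP, and every other level here is a single point on those geometries. Two things are open. What does changing the level do to the barrier of this step? And how high is that barrier at each level?

Here the level is B3LYP-D3(BJ)/def2-SVP in the gas phase, energies are told in electronic energy and a barrier is measured from the reactant at its lowest located minimum, save where something else is named.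

Two other levels to check. Start with the one that swaps the basis set. From B3LYP-D3(BJ)/def2-SVP to B3LYP-D3(BJ)/6-31G(d)//B3LYP-D3(BJ)/def2-SVP the barrier, counted from the reactant at its lowest located minimum, moves by 0.3 kcal/mol: the two values count as about the same; both barriers are in electronic energy in the gas phase. Now the one that swaps the functional and keeps the basis set. From B3LYP-D3(BJ)/def2-SVP to PBE0-D3(BJ)/def2-SVP//B3LYP-D3(BJ)/def2-SVP the barrier, counted from the reactant at its lowest located minimum, rises by 2.4 kcal/mol; both barriers are in electronic energy in the gas phase.

That leaves the height of the saddle point itself. On the geometries optimised at B3LYP-D3(BJ)/def2-SVP, the saddle point's and those of the minima on both sides, the barrier in electronic energy above the reactant at its lowest located minimum in the gas phase comes to 38.2 kcal/mol at B3LYP-D3(BJ)/def2-SVP, 37.9 kcal/mol at B3LYP-D3(BJ)/6-31G(d) and 40.6 kcal/mol at PBE0-D3(BJ)/def2-SVP.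

Last, the two ends of the path, reactant and product. The calculation gives a 0.0 kcal/mol reaction energy between the reactant and the product, each at its lowest located minimum, in electronic energy at B3LYP-D3(BJ)/def2-SVP in the gas phase. Next comes a 0.0 kcal/mol reaction energy between the reactant and the product, each at its lowest located minimum, in electronic energy at B3LYP-D3(BJ)/6-31G(d)//B3LYP-D3(BJ)/def2-SVP in the gas phase. Then comes a 0.0 kcal/mol reaction energy between the reactant and the product, each at its lowest located minimum, in electronic energy at PBE0-D3(BJ)/def2-SVP//B3LYP-D3(BJ)/def2-SVP in the gas phase.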